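The bonds to be made and broken are those at the labelled atoms of `COc1ccc([C:4]2=[C:7](C(F)(F)F)[CH2:2][O:1][C:5](=O)[CH2:9]2)cc1>>COc1ccc([C:4]([C:7](C(F)(F)F)=[CH2:2])=[CH2:9])cc1.O=[C:5]=[O:1]`. C9-C5 breaks and C2-O1 breaks. C9-C4 rises to a double bond, C7-C2 rises to a double bond, and O1-C5 rises to a double bond. C4-C7 drops to a single bond. No pair of atoms that stood apart in the reactant becomes bonded, so the step joins nothing new and takes one molecule apart into two. The reactant is a six-membered ring of C4, C7, C2, O1, C5 and C9. C4 and C7 share the ring's double bond. C4 bears a methoxyphenyl group, with the methoxy group para to the ring attachment, and C7 bears the trifluoromethyl group. C2 and C9 are the two methylene carbons of the ring: C2 stands between C7 and O1, C9 between C4 and C5. C5 is a carbonyl carbon joined to the ring oxygen O1, so the ring is a cyclic ester, and the carbonyl oxygen is exocyclic. Every bond of the ring is on the list of changes. C2-O1 and C9-C5 are separated by O1-C5 on one side of the ring, and by C9-C4, C4-C7 and C7-C2 on the other. The atoms C5 and O1 leave the ring with the carbonyl oxygen as carbon dioxide, a carbon with two double bonds to oxygen. The four remaining ring carbons, C9, C4, C7 and C2, make up an open chain with a double bond at each end and a single bond in the middle. This open diene keeps the methoxyphenyl group on C4 and the trifluoromethyl group on C7, and C2 and C9 become its methylene ends. What does it cost to reach the saddle point between this ring and the two products? Energies are electronic, at B3LYP-D3(BJ)/def2-SVP; the barrier is counted from the minimum at the reactant end of the path; each number in a solvent rests on single points at the gas-phase geometries and is set against the gas phase; 0.5 kcal/mol or less counts as about the same. The calculation finds a barrier of 36.2 kcal/mol in the gas phase for this step. In acetonitrile the conductor-like model lowers the barrier by 1.8 kcal/mol and SMD lowers it by 0.8 kcal/mol. In toluene the conductor-like model lowers the barrier by 0.9 kcal/mol and SMD lowers it by 0.1 kcal/mol: the second counts as about the same as in the gas phase. Acetonitrile leaves the barrier 0.9 kcal/mol below where toluene leaves it, both in the conductor-like model. Charges are IAO charges. The labelled atoms are the ring atoms C4, C7, C2, O1, C5 and C9 as drawn, and at them C9-C5 breaks, C2-O1 breaks, C9-C4 rises to a double bond, C7-C2 rises to a double bond, O1-C5 rises to a double bond and C4-C7 drops to a single bond. At the transition state the labelled atoms bear 0.24 e more charge, signs aside, than at the reactant end of the path. In every 100 steps computed alike whose labelled atoms bear over 0.10 e more charge, signs aside, at the transition state, acetonitrile in the conductor-like model lowers the barrier in 64, raises it in 16 and leaves it about the same in 20: this step belongs to the 64 with the lower barrier; in SMD acetonitrile lowers this step's barrier.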